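Which bonds have to be made and broken in `C1CC1[N+:9](=[CH2:3])[O-:6].C[C:1](C(F)(F)F)=[O:5]>>C[C@:1]1(C(F)(F)F)[O:6][N:9](C2CC2)[CH2:3][O:5]1`? As drawn, from left to right, this step is a 1,3-dipolar cycloaddition of a nitrone to a carbonyl group.

Two bonds have to be made, C3-O5 and O6-C1, and each joins an atom of one molecule to an atom of the other. What is lost is one bond of each of two double bonds: C3-N9 drops to a single bond, and O5-C1 drops to a single bond.

The molecule on the left is the nitrone. Its C3 is a methylene end, double-bonded to N9, and N9 carries the formal positive charge, a cyclopropyl group and O6, which carries the formal negative charge. Its partner is a ketone, in which C1 is double-bonded to O5 and bears a methyl group and a trifluoromethyl group.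

On the right stands one molecule, `C[C@@:1]1(C(F)(F)F)[O:5][CH2:3][N:9](C2CC2)[O:6]1`. Its five-membered ring runs through C1, O5, C3, N9 and O6 and back to C1. N9 and O6 carry no formal charge on this side. C1 is a stereocentre: its four neighbours are the methyl carbon, the trifluoromethyl carbon, O5 and O6, and the product is drawn as one configuration.

All energies are electronic energies in the gas phase; the two levels differ in how the energy is computed, not in the structures: the geometries are those of B3LYP-D3(BJ)/def2-SVP; by reaction energy is meant the difference between the separate, relaxed molecules of the two sides. This step's reaction energy is -22.5 kcal/mol at B3LYP-D3(BJ)/def2-SVP and -15.5 kcal/mol at B3LYP-D3(BJ)/def2-TZVP: a shift of +7.0 kcal/mol. Within the class, over 36 counted steps, the same change of level shifts the reaction energy by +7.9 kcal/mol in the median, by +5.9 kcal/mol to +9.0 kcal/mol in eight of ten; among those counted, this step lies inside that span. With a further step of this class in hand, the class's rule gives that step's reaction energy at B3LYP-D3(BJ)/def2-TZVP as the one at B3LYP-D3(BJ)/def2-SVP plus 7.9 kcal/mol, give or take 2.0 kcal/mol (how far that span reaches from its median); the margin tells how well the one level can stand in for the other in this class, not how accurate either is. On this step: -22.5 kcal/mol plus 7.9 kcal/mol gives -14.6 kcal/mol; at B3LYP-D3(BJ)/def2-TZVP the calculation gives -15.5 kcal/mol; the two values lie 0.9 kcal/mol apart, inside the margin. For steps of this kind the more reliable ωB97M-V/def2-TZVP puts the reaction energy about 12 kcal/mol lower than B3LYP-D3(BJ)/def2-TZVP does, which would make it about -28 kcal/mol for this step.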